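`CO[C@H:6]1[C:7](=O)[CH:2]=[C:4]1C1CCCC1`

The substrate is a four-membered ring whose substituents sit on the atoms that react. C6 carries a methoxy group and one hydrogen, and it is bonded to the carbonyl carbon C7 on one side and to C4 on the other. C4 carries a cyclopentyl group and is joined by the ring double bond to C2, a carbon with one hydrogen. C2 closes the ring through its single bond to C7.

The reaction as drawn is `CO[C@H:6]1[C:7](=O)[CH:2]=[C:4]1C1CCCC1>>CO/[CH:6]=[C:4](/C1CCCC1)[CH:2]=[C:7]=O`. The step drawn here, read from left to right, is an electrocyclic ring opening of a cyclobutenone to a vinylketene. Reading the two drawings against each other, C7-C6 breaks, C4-C6 rises to a double bond, C2-C4 drops to a single bond and C7-C2 rises to a double bond. The methoxy group stays on C6 and the cyclopentyl group stays on C4, while C7 becomes the middle carbon of the ketene unit.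

The forecaster reasoned that the lone pair of the methoxy group on C6 would feed into the developing conjugated system and lower the barrier. The forecaster pictured the breaking of C7-C6 and the shift of the double bonds as one concerted event. A single transition state would then be expected, with no intermediate and a path in one stage. The forecaster judged that a donor at the breaking bond should place that transition state roughly midway, with C7-C6 stretched and the new double bonds still incomplete.

The computed path can now be followed from the reactant end. Barriers are counted from the minimum at the reactant end of the path; unless something else is named they are given in electronic energy, in the gas phase, at B3LYP-D3(BJ)/def2-SVP. By bond order is meant the Wiberg bond order in the IAO basis.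

Where does C7-C6 stand in its change? C7-C6 is half changed at 48% of the stretch of the path in which the bonds change. Along the path, the bond to look at remains C7-C6: 49% into the stretch of the path in which the bonds change, the electronic energy at B3LYP-D3(BJ)/def2-SVP in the gas phase stands at 33.5 kcal/mol above the minimum at the reactant end of the path; C7-C6 is 2.06 Å long (bond order 0.47).

Where does the transition state lie? The transition state lies at 55% of the stretch of the path in which the bonds change. As to the character of the saddle point, the blind forecast that the transition state would be central holds: judged by how far the bond changes have come, the transition state is central. For the transition state itself, the calculation arrives at a barrier in electronic energy above the minimum at the reactant end of the path at B3LYP-D3(BJ)/def2-SVP in the gas phase that comes to 33.9 kcal/mol. Beside it stands a barrier in electronic energy above the minimum at the reactant end of the path at ωB97M-V/def2-TZVP//B3LYP-D3(BJ)/def2-SVP in the gas phase that comes to 36.5 kcal/mol. On the height of that climb, the blind forecast of 27.0 kcal/mol for the barrier in electronic energy above the minimum at the reactant end of the path at B3LYP-D3(BJ)/def2-SVP in the gas phase came out 6.9 kcal/mol too low. The blind forecast that the path would run in one stage holds: the path has a single stage.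

On the descent, C7-C6 remains the bond to look at: 93% into the stretch of the path in which the bonds change, the electronic energy at B3LYP-D3(BJ)/def2-SVP in the gas phase stands at 23.3 kcal/mol above the minimum at the reactant end of the path; C7-C6 is 2.45 Å long (bond order 0.12). At 93% of that stretch the path is not yet at its end: the energy there lies 30.5 kcal/mol above the minimum at the product end of the path. The calculation gives a reaction energy of -7.2 kcal/mol in electronic energy between the minima at the two ends of the path at B3LYP-D3(BJ)/def2-SVP in the gas phase.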